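`C/[CH:3]=[N:1]\[C:7](N)=[CH:4]\C`

The bonds at stake are C3-C4, C7-C4, C7-N1 and C3-N1, in the reaction `C/[CH:3]=[N:1]\[C:7](N)=[CH:4]\C>>C[CH:3]1[N:1]=[C:7](N)[CH:4]1C`.

The class of this step gathers steps that start from one molecule, drawn from a public data set and recomputed alike, in each of which, as here, a carbon-carbon bond forms, a carbon-nitrogen single bond becomes a double bond, a carbon-carbon double bond becomes a single bond and a carbon-nitrogen double bond becomes a single bond. The sorting looks at the changing bonds and at which of them share an atom, at nothing beyond in the molecule; the members hold up to 10 non-hydrogen atoms.

The reactant is one neutral open chain with no ring as drawn. Its backbone runs from C3 through N1 and C7 to C4, with a double bond at each end of that run and a single bond between N1 and C7 in the middle. C3 carries a methyl group and one hydrogen. N1 carries no substituent beyond its two chain neighbours. C7 carries an amino group, the one heteroatom substituent of the molecule. C4 carries a methyl group and one hydrogen. In the reactant C3 and C4 stand three bonds apart along the chain, with no bond between them. The step joins these two carbons: C3-C4 forms. C7-C4 drops to a single bond, C7-N1 rises to a double bond, and C3-N1 drops to a single bond. At the saddle point the reacting atoms form a ring of four atoms. New in the product is a four-membered ring in which N1 stands between C3 and C7, C3 and C4 each bear a methyl group and one hydrogen, and C7 bears the amino group, with C7-N1 as the ring's double bond.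

Electronic energies in the gas phase, barriers from the minimum at the reactant end of the path; both levels on geometries from B3LYP-D3(BJ)/def2-SVP. Between B3LYP-D3(BJ)/def2-SVP and ωB97M-V/def2-TZVP this step's barrier moves by +0.4 kcal/mol: from 34.0 kcal/mol to 34.4 kcal/mol. That move has a median of -0.8 kcal/mol in its class (289 steps computed alike) and runs from -3.4 kcal/mol to +0.7 kcal/mol in eight of ten: this step lies inside that span. The class moves by -0.8 kcal/mol in the median, by less than its allowance; on a single step the median may help or not; for a next step computed alike expect the barrier at ωB97M-V/def2-TZVP within 2.6 kcal/mol of its barrier at B3LYP-D3(BJ)/def2-SVP plus the class's median: the sum lay that near in eight of ten or more of the steps counted. Left as it stands, this step's 34.0 kcal/mol at B3LYP-D3(BJ)/def2-SVP lies 0.4 kcal/mol from its barrier at ωB97M-V/def2-TZVP; with the median added the sum reads 33.2 kcal/mol and misses by 1.2 kcal/mol: within the allowance; on this step the median added makes the miss larger, not smaller. This step is itself among the 289 steps counted.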